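`[H]/N=[C:9](\[C:6](N)=[CH:3]/C)[N:5](C)C`

I start with the atoms that carry something. C9 has three neighbours: the imine nitrogen with its hydrogen, N5, and C6. N5 is an amine nitrogen with two methyl groups. C6 carries an amino group and sits in a double bond to C3. C3 carries one methyl group and one hydrogen. I read a chain of four atoms from this: N5, C9, C6, C3.

Here is the step as drawn: `[H]/N=[C:9](\[C:6](N)=[CH:3]/C)[N:5](C)C>>[H]/N=[C:9]1\[C-:6](N)[C@@H:3](C)[N+:5]1(C)C`.

The drawing tells me what has to happen. N5-C3 forms, and the chain closes on itself. C6-C3 drops to a single bond. The product has a four-membered ring made of N5, C3, C6 and C9. N5 carries a formal plus charge there. C6 has a formal minus charge and keeps its amino group. C3 keeps its methyl group and is a stereocentre. At the saddle point the reacting atoms form a ring of four atoms.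

The saddle point and the minima on both sides were optimised at B3LYP-D3(BJ)/def2-SVP in gas phase. Every other level I look at is a single point on those structures.

Three things are open. How high is this barrier? What is the reaction energy? How far do these numbers differ from level to level?

I fix the counting for the energies. Barriers are counted from the minimum at the reactant end of the path; unless something else is named they are given in electronic energy, in the gas phase, at B3LYP-D3(BJ)/def2-SVP.

The climb to the saddle point comes out in the calculation as a barrier in electronic energy above the minimum at the reactant end of the path at B3LYP-D3(BJ)/def2-SVP in the gas phase that comes to 63.7 kcal/mol. The whole step carries a reaction energy in electronic energy between the minima at the two ends of the path at B3LYP-D3(BJ)/def2-SVP in the gas phase that comes to 47.8 kcal/mol.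

That is my reference. Next I leave the dispersion term off.

This single point gives a barrier in electronic energy above the minimum at the reactant end of the path at B3LYP/def2-SVP//B3LYP-D3(BJ)/def2-SVP in the gas phase that comes to 64.2 kcal/mol. For the whole step it has a reaction energy in electronic energy between the minima at the two ends of the path at B3LYP/def2-SVP//B3LYP-D3(BJ)/def2-SVP in the gas phase that comes to 48.5 kcal/mol. At B3LYP-D3(BJ)/def2-SVP, in electronic energy, the D3(BJ) dispersion term moves the barrier, counted from the minimum at the reactant end of the path, by 0.4 kcal/mol, which counts as about the same.

Now the basis set changes too, with M06-2X/def2-TZVP.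

This single point gives a barrier in electronic energy above the minimum at the reactant end of the path at M06-2X/def2-TZVP//B3LYP-D3(BJ)/def2-SVP in the gas phase that comes to 64.4 kcal/mol. The whole step carries a reaction energy in electronic energy between the minima at the two ends of the path at M06-2X/def2-TZVP//B3LYP-D3(BJ)/def2-SVP in the gas phase that comes to 43.8 kcal/mol. Set against B3LYP-D3(BJ)/def2-SVP, M06-2X/def2-TZVP//B3LYP-D3(BJ)/def2-SVP moves the barrier, counted from the minimum at the reactant end of the path, by 0.7 kcal/mol, which counts as about the same, both in electronic energy in the gas phase.

I keep this basis set for the next single point.

Here the climb comes out as a barrier in electronic energy above the minimum at the reactant end of the path at ωB97M-V/def2-TZVP//B3LYP-D3(BJ)/def2-SVP in the gas phase that comes to 63.2 kcal/mol. For the whole step I read a reaction energy in electronic energy between the minima at the two ends of the path at ωB97M-V/def2-TZVP//B3LYP-D3(BJ)/def2-SVP in the gas phase that comes to 43.8 kcal/mol. Set against B3LYP-D3(BJ)/def2-SVP, ωB97M-V/def2-TZVP//B3LYP-D3(BJ)/def2-SVP moves the barrier, counted from the minimum at the reactant end of the path, by 0.5 kcal/mol, which counts as about the same, both in electronic energy in the gas phase.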